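Reading the two reactants as drawn, `CCOC(=O)[C:2]1=[CH:5][O:9][C@@H:4]1C` and `C[C@H:4]1[O:9][CH:5]=[C:2]1Cl`: each is a four-membered ring holding one oxygen and one double bond, with a methyl group on the saturated ring carbon. In the labels, C4 carries that methyl and is joined to O9, and C5 sits between O9 and C2. The one change is the group on C2: ethoxycarbonyl in one member, chloro in the other. In the step, O9-C4 breaks, O9-C5 rises to a double bond, C2-C4 rises to a double bond and C5-C2 drops to a single bond, and the ring opens to the unsaturated aldehydes `C/[CH:4]=[C:2](/[CH:5]=[O:9])C(=O)OCC` and `C/[CH:4]=[C:2](\Cl)[CH:5]=[O:9]`. The group stands on an atom with two changing bonds, right next to C4, one end of the breaking bond.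

The forecaster reasoned that the ester on C2 would stabilise the reactant, with O9 pushing through the double bond and the ester pulling. The forecaster expected that conjugation to be dismantled at the transition state as O9 turned into a carbonyl oxygen. It thought the ester would also be pushed toward the methyl on C4 as the new double bond formed. The forecaster judged that chlorine would neither stabilise the reactant strongly nor interfere much with the methyl. The forecaster concluded that the chloro member would have the lower barrier, and it guessed a size for the gap.

Energies are given in electronic energy at ωB97M-V/def2-TZVP//B3LYP-D3(BJ)/def2-SVP in the gas phase, unless something else is named, and a barrier is counted from the reactant at its lowest located minimum. The blind forecast that the chloro member would have the lower barrier does not hold: the barrier in electronic energy above the reactant at its lowest located minimum at ωB97M-V/def2-TZVP//B3LYP-D3(BJ)/def2-SVP in the gas phase for the ethoxycarbonyl member, 23.0 kcal/mol, is lower than that for the chloro member, 26.5 kcal/mol. As for the size of the gap, the blind forecast of 3.0 kcal/mol for the gap by which the chloro member would lie below the other, both barriers taken in electronic energy above the reactant at its lowest located minimum at ωB97M-V/def2-TZVP//B3LYP-D3(BJ)/def2-SVP in the gas phase, came out 6.5 kcal/mol too large. In the calculation, the barrier in electronic energy above the reactant at its lowest located minimum at ωB97M-V/def2-TZVP//B3LYP-D3(BJ)/def2-SVP in the gas phase of the chloro member lies 3.5 kcal/mol above that of the ethoxycarbonyl member.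

Now the two transition states, one bond at a time. By bond order is meant the Wiberg bond order in the IAO basis, by charge the IAO charge, at B3LYP-D3(BJ)/def2-SVP. The changed group stands beside C4, and the bond to ask about now is the breaking one. At that bond, O9-C4 at the transition state of the chloro member, 1.98 Å, is shorter than that bond at the transition state of the ethoxycarbonyl member, 2.02 Å. Along the path as a whole, the transition state is central in both members. Where the step ends is the next thing to look at: the reaction energy in electronic energy between the separate, relaxed molecules of the two sides at ωB97M-V/def2-TZVP//B3LYP-D3(BJ)/def2-SVP in the gas phase for the chloro member, -26.3 kcal/mol, is lower than that for the ethoxycarbonyl member, -19.0 kcal/mol. One cross-check on the barriers: the barrier in electronic energy above the reactant at its lowest located minimum at B3LYP-D3(BJ)/def2-SVP in the gas phase for the ethoxycarbonyl member, 19.8 kcal/mol, is lower than that for the chloro member, 23.3 kcal/mol.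

Back to the reacting atoms, beginning at the oxygen end of the breaking bond: the charge on O9 at the transition state of the ethoxycarbonyl member, -0.41 e, and that at the transition state of the chloro member, -0.42 e, are about the same. At the carbon end, the one beside the changed group, the charge on C4 at the transition state of the chloro member, 0.10 e, is more negative than that at the transition state of the ethoxycarbonyl member, 0.14 e. Does the charge on C4 at the transition state go along with the barrier here?

In this pair the lower barrier in electronic energy above the reactant at its lowest located minimum at ωB97M-V/def2-TZVP//B3LYP-D3(BJ)/def2-SVP in the gas phase goes with the more positive charge on C4 at the transition state.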